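`N#CC[N:3]=[N+:6]=[N-:4].CN(C)C(=O)[CH:1]=[C:2](C)C`

What does swapping the methyl group on N3 for a cyanomethyl group do to this azide addition?

Let us begin with what the drawing tells us. Here is the cyanomethyl case: `N#CC[N:3]=[N+:6]=[N-:4].CN(C)C(=O)[CH:1]=[C:2](C)C>>CN(C)C(=O)[C@H:1]1[N:3](CC#N)[N:6]=[N:4][C:2]1(C)C`. The alkene carries the dimethylamide carbonyl group and a hydrogen on C1, and two methyl groups on C2. N3 bears the group that varies, and N4 is the terminal nitrogen of the azide, bound only to N6. Two bonds form, N3-C1 and N4-C2, so C1, C2, N3, N6 and N4 close a ring of five atoms. The other azide is `C[N:3]=[N+:6]=[N-:4]`, with a methyl group on N3. The alkene `CC(C)=CC(=O)N(C)C` is the same in both reactions. The change therefore sits directly on an atom that gains a bond, and in the cyanomethyl member the cyano group stands one carbon away from N3.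

A forecaster looked at these structures before any calculation. The forecaster thought the cyano group would pull electron density out of the azide and lower both of its frontier orbitals. It reasoned that this would weaken the donor role of the azide and sharpen its acceptor role, and that the net orbital effect would be roughly balanced. The forecaster expected the cyano group to make the azide easier to bend into its transition-state geometry. It argued that the polar cyanomethyl arm could sit near the amide carbonyl and stabilise the cyclic transition state. The forecaster concluded that the cyanomethyl member would have the lower barrier, and it guessed a size for the gap.

Unless something else is named, barriers are counted from the separated molecules and given in electronic energy, in the gas phase, at ωB97M-V/def2-TZVP//B3LYP-D3(BJ)/def2-SVP. On the order of the two members, the blind forecast that the cyanomethyl member would have the lower barrier holds: the barrier in electronic energy above the separated molecules at ωB97M-V/def2-TZVP//B3LYP-D3(BJ)/def2-SVP in the gas phase for the methyl member, 19.3 kcal/mol, is higher than that for the cyanomethyl member, 15.4 kcal/mol. The blind forecast of 1.3 kcal/mol for the gap by which the cyanomethyl member would lie below the other, both barriers taken in electronic energy above the separated molecules at ωB97M-V/def2-TZVP//B3LYP-D3(BJ)/def2-SVP in the gas phase, came out 2.6 kcal/mol too small. The barrier in electronic energy above the separated molecules at ωB97M-V/def2-TZVP//B3LYP-D3(BJ)/def2-SVP in the gas phase of the methyl member lies 3.9 kcal/mol above that of the cyanomethyl member.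

Now we can look inside the two transition states, where bond orders are Wiberg bond orders in the IAO basis and charges are IAO charges, at B3LYP-D3(BJ)/def2-SVP. Start at the atom that carries the change, one end of the new bond N3-C1. The calculation has -0.21 e on N3 at the transition state of the cyanomethyl member and -0.19 e on N3 at the transition state of the methyl member. Then go to the other new bond, N4-C2. At its nitrogen end, the charge on N4 at the transition state of the methyl member, -0.18 e, is more negative than that at the transition state of the cyanomethyl member, -0.15 e. Turning to the two alkene carbons and the progress of both bonds, the two members are about the same in the share of its change in bond order that N3-C1 has made, the share of its change in bond order that N4-C2 has made, the charge on C1 and the charge on C2, all at the transition state. As for the position of the saddle point along the path, the transition state is early in both members.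

The step ends at `CN(C)C(=O)[C@H]1N(CC#N)N=NC1(C)C` for the cyanomethyl member and at `CN(C)C(=O)[C@@H]1N(C)N=NC1(C)C` for the methyl member. For these end points, the reaction energy in electronic energy between the separate, relaxed molecules of the two sides at ωB97M-V/def2-TZVP//B3LYP-D3(BJ)/def2-SVP in the gas phase for the methyl member, -31.0 kcal/mol, is higher than that for the cyanomethyl member, -34.7 kcal/mol. A second pair of barriers closes the answer: the barrier in electronic energy above the separated molecules at B3LYP-D3(BJ)/def2-SVP in the gas phase for the methyl member, 13.4 kcal/mol, is higher than that for the cyanomethyl member, 8.5 kcal/mol.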